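What happens along the path of the step `COC(=O)[C:8]1=[C:7](Oc2ccccc2)[CH2:5][O:3][C:4](=O)[CH2:1]1>>COC(=O)[C:8]([C:7](Oc1ccccc1)=[CH2:5])=[CH2:1].O=[C:4]=[O:3]`, and how high is its barrier?

C8 carries the methyl ester group and C7 carries the phenoxy group, and a ring double bond joins these two carbons. C1 is a methylene carbon bonded to C8, and C5 is a methylene carbon bonded to C7. O3 links C5 to the carbonyl carbon C4, and C4 is bonded to C1. The reactant has a six-membered ring. C1-C4 and C5-O3 break. C1-C8, C7-C5 and O3-C4 rise to double bonds, and C8-C7 drops to a single bond. The right side of the drawing shows a diene with the ester group on C8 and the phenoxy group on C7, beside carbon dioxide. The step drawn here, read from left to right, is a retro-hetero-Diels-Alder loss of carbon dioxide from a 3,6-dihydro-2-pyranone to a diene.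

The forecaster reasoned that no intermediate was plausible and that the ring would open through one saddle point in a single stage. The forecaster expected C5-O3 to break ahead of C1-C4, because that carbon-oxygen bond should be intrinsically weaker. Stretching it should build carboxylate-like character at O3, and the phenoxy group on C7 should feed electron density toward C5. Conjugation with the ester group should help the stretching of C1-C4 less. The forecaster reasoned that the step would be uphill in electronic energy, so the transition state should be product-like and late. The forecaster judged the barrier by setting the cost of stretching two sigma bonds against the stability gained in carbon dioxide and a conjugated diene.

For the numbers, what follows is electronic energy at B3LYP-D3(BJ)/def2-SVP in the gas phase wherever nothing else is named, with each barrier counted from the minimum at the reactant end of the path. By bond order is meant the Wiberg bond order in the IAO basis, by charge the IAO charge.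

The bonds to watch are C5-O3 and C1-C4: at 25% of the stretch of the path in which the bonds change the electronic energy at B3LYP-D3(BJ)/def2-SVP in the gas phase is 30.8 kcal/mol above the minimum at the reactant end of the path, with C1-C4 at 1.56 Å (bond order 0.90), C5-O3 at 1.89 Å (0.70).

Where does the transition state lie? The transition state comes at 53% of the stretch of the path in which the bonds change. On its position, the blind forecast that the transition state would be late does not hold: the two breaking bonds have made 53% of their change in bond order at the transition state, on average: by that measure (under 40% early, over 60% late) it is central; where it lies on the way, in per cent of the stretch, is another measure.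

How high is this saddle point? The calculation gives a barrier of 49.2 kcal/mol in electronic energy above the minimum at the reactant end of the path at ωB97M-V/def2-TZVP//B3LYP-D3(BJ)/def2-SVP in the gas phase, beside a barrier of 43.0 kcal/mol in electronic energy above the minimum at the reactant end of the path at B3LYP-D3(BJ)/def2-SVP in the gas phase. The blind forecast of 40.0 kcal/mol for the barrier in electronic energy above the minimum at the reactant end of the path at B3LYP-D3(BJ)/def2-SVP in the gas phase came out 3.0 kcal/mol too low.

Do the two bonds change together or one after the other? The blind forecast that C5-O3 would change before C1-C4 along the path holds: along the path C5-O3 changes before C1-C4. C5-O3 is half changed at 42% of the stretch of the path in which the bonds change, while C1-C4 is half changed at 61% of that stretch. As for the overall course, the blind forecast that the path would run in one stage holds: along the path the bonds change in one stage.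

Return now to C1-C4 and C5-O3: at 99% of the stretch of the path in which the bonds change the electronic energy at B3LYP-D3(BJ)/def2-SVP in the gas phase is 19.3 kcal/mol above the minimum at the reactant end of the path, with C1-C4 at 2.34 Å (bond order 0.08), C5-O3 at 2.49 Å (0.02). The point at 99% of that stretch is not the path's end: its energy stands 21.8 kcal/mol above the minimum at the product end of the path. The step has a reaction energy of -2.5 kcal/mol in electronic energy between the minima at the two ends of the path at B3LYP-D3(BJ)/def2-SVP in the gas phase.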